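Notes on the ring sulfone that loses sulfur dioxide. The forecaster had the structures, the list of bonds that change, the level, the medium and the questions asked. It had no number from the calculation.

The reactant `COC(OC)[C:6]1=[C:1](C)[CH2:9][S:3](=O)(=O)[CH2:4]1` is a five-membered ring of C1, C6, C4, S3 and C9, with two oxygens on S3. C1 carries a methyl group, and C6 carries an acetal carbon with two methoxy groups. The ring double bond joins C1 and C6. C9-S3 and C4-S3 break, C9-C1 and C6-C4 rise to double bonds, and C1-C6 drops to a single bond. The products are the diene `C=C(C)C(=C)C(OC)OC` and sulfur dioxide, `O=S=O`.

The forecaster reasoned that the two substituents stood on C1 and C6, away from the carbons that lose sulfur. It reasoned that they would act mainly through the emerging diene. The acetal group was thought to be a weak donor that would leave the pi system without strong polarisation. The forecaster expected a barrier close to that of the bare ring. The forecaster argued that the two carbon-sulfur bonds were related by symmetry in the parent ring and that the substituents were remote. A nearly synchronous transition state should result. Both distances should stretch clearly beyond their length in the ring and still stop short of severing. C9-S3 was thought to trail C4-S3 very slightly. The acetal side should push C4 along, and C9 should stay back beside the methyl-bearing carbon. The forecaster concluded that the transition state would sit centrally between reactant and products, with the diene only partly conjugated.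

Now the calculation. For everything that comes next, the level is ωB97M-V/def2-TZVP//B3LYP-D3(BJ)/def2-SVP in the gas phase and the energies are given in electronic energy, unless something else is named; a barrier is counted from the reactant at its lowest located minimum. Comparing the two sides of the step, the calculation arrives at a reaction energy in electronic energy between the separate, relaxed molecules of the two sides at ωB97M-V/def2-TZVP//B3LYP-D3(BJ)/def2-SVP in the gas phase that comes to 19.2 kcal/mol. The climb comes out as a 34.1 kcal/mol barrier in electronic energy above the reactant at its lowest located minimum at ωB97M-V/def2-TZVP//B3LYP-D3(BJ)/def2-SVP in the gas phase. The blind forecast of 36.0 kcal/mol for the barrier in electronic energy above the reactant at its lowest located minimum at ωB97M-V/def2-TZVP//B3LYP-D3(BJ)/def2-SVP in the gas phase was 1.9 kcal/mol too high, which counts as a hit.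

How far do the two carbon-sulfur bonds stretch? They enter as C9-S3 at 1.83 Å at the reactant end of the path and C4-S3 at 1.83 Å. On the methyl side the optimised saddle structure has C9-S3 at 2.13 Å at the transition state. The forecast of 2.38 Å for C9-S3 was 0.25 Å too long. On the acetal side stands C4-S3 at 2.45 Å. The forecast of 2.42 Å for C4-S3 was 0.03 Å too short, which counts as a hit.

Next come the electrons, and for those a convention: bond orders are Wiberg bond orders in the IAO basis and charges are IAO charges, at B3LYP-D3(BJ)/def2-SVP. The sulfur atom carries a charge of 1.92 e on S3 at the reactant end of the path, and then a charge of 1.52 e on S3 at the transition state. The two carbons that part from it have their own pairs. One of them shows a charge of -0.44 e on C9 at the reactant end of the path, and then a charge of -0.36 e on C9 at the transition state. The other shows a charge of -0.44 e on C4 at the reactant end of the path, and then a charge of -0.30 e on C4 at the transition state.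

What do the bonds look like at the saddle point? The two bonds to sulfur show a bond order of 0.46 for C9-S3 and a bond order of 0.29 for C4-S3. The carbon frame shows a bond order of 1.29 for C9-C1, a bond order of 1.42 for C6-C4 and a bond order of 1.41 for C1-C6. Along the path the bonds change in one stage. Turning the sulfur bonds into progress, C9-S3 has made 42% of its change in bond order at the transition state, while C4-S3 has made 62% of its change in bond order. At the transition state, C9-S3 is less advanced than C4-S3. The two bonds break less synchronously than the forecaster expected. On average the two breaking bonds stand at 52% of their change in bond order at the transition state. As for the look of the transition state, the blind forecast that the transition state would be central holds: this is a central transition state.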